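`C/[N+:8]([CH2-:4])=[CH:2]\[C:1](C)=O.CO[C:6]#[CH:9]>>CO[C:6]1=[CH:9][CH2:4][N:8](C)[C@@H:2]1[C:1](C)=O`

`C/[N+:8]([CH2-:4])=[CH:2]\[C:1](C)=O.COB(OC)[C:6]#[CH:9]>>COB(OC)[C:6]1=[CH:9][CH2:4][N:8](C)[C@@H:2]1[C:1](C)=O`

One class holds both reactions shown: taken from left to right as drawn, either one is a 1,3-dipolar cycloaddition of an azomethine ylide to an alkyne.

Common to the methoxy member and the dimethoxyboryl member is the azomethine ylide on the left-hand side: N8 carries a methyl group, a double bond to C2 and a single bond to the methylene end C4, with a formal positive charge on N8 and a formal negative charge on C4, and C2 carries an acetyl group through C1. Beside it stands a terminal alkyne, with C6 triply bonded to C9. The right-hand side of each reaction is one uncharged molecule with a five-membered ring of C2, N8, C4, C9 and C6. Two bonds are new there: C2-C6 and C4-C9. No bond between the labelled atoms is lost. C6-C9 is drawn as a double bond on the right-hand side, N8 carries three single bonds, and the formal charges are gone. The one group changed is the substituent on C6: a methoxy group in the methoxy member, a dimethoxyboryl group in the dimethoxyboryl member. On the left-hand side it is attached to the alkyne carbon C6, on the right-hand side to the ring carbon C6, and on each side it therefore stands directly on an atom whose bonds change.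

The level B3LYP-D3(BJ)/def2-SVP and the gas phase are common to the four reaction energies; either member's reaction energy is a difference between the separate, relaxed molecules of the two sides: right-hand side less left-hand side; structures are not part of the comparison: reactants and products are those of B3LYP-D3(BJ)/def2-SVP, and so are the harmonic frequencies; reaction energies are ranked with their signs, the more negative being the lower, and not ranked at 1.0 kcal/mol or less apart; in the free energies the temperature is 298.15 K and each molecule is an ideal gas at 1 atm; where two molecules become one, the free motion of two is traded for vibration in one, and the entropy so lost puts the reaction energy in free energy above the electronic one.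

In electronic energy, -79.4 kcal/mol is computed as the reaction energy of the methoxy member, -66.4 kcal/mol as that of the dimethoxyboryl member; the two differ by 13.0 kcal/mol, with the methoxy member the lower.

Taken in free energy, the reaction energy is -61.2 kcal/mol in the methoxy member's case and -48.5 kcal/mol in the dimethoxyboryl member's; the difference comes to 12.7 kcal/mol, and the lower value belongs to the methoxy member.

Subtracting the methoxy member's reaction energy from the dimethoxyboryl member's gives the energy of a formal exchange: the dimethoxyboryl member's reaction forwards, the methoxy member's backwards.

The methoxy member's reaction energy shifts by +18.2 kcal/mol between electronic energy and free energy; the dimethoxyboryl member's shifts by +17.9 kcal/mol; with its sign, the difference is +13.0 kcal/mol before and +12.7 kcal/mol after the change, 0.3 kcal/mol apart.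

The count for this class covers 545 pairs built from 374 reactions: one reaction energy shifts by 17.7 kcal/mol and a pair's difference by 0.7 kcal/mol (median sizes); in eight pairs out of ten the difference changes by 1.6 kcal/mol at most; for the 468 pairs that can be ranked in electronic energy, the ranking in free energy is the same in 429, reversed in none and too close to call in 39; that count includes this pair.

If a further pair from the class is to be judged, the difference in free energy can be put equal to the one in electronic energy, a rule that is off by 1.6 kcal/mol or less eight times out of ten; in 429 of the 468 ranked pairs the lower member stays the same; for a single reaction energy the median shift is 17.7 kcal/mol, two times the difference's 0.7 kcal/mol or more; whether the harmonic treatment is right in itself, these counts do not say.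

This pair's own difference changes by 0.3 kcal/mol between the two settings, within the rule's 1.6 kcal/mol; the methoxy member stays the lower member, in electronic energy and in free energy.

How often such an estimate holds was counted on some computed cases of the class; for further cases it may hold less often.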